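A: The forecaster could see the structures, the bonds that change, the level and the medium, and it could see no number of the calculation. The step as drawn is `CC(=O)O[C:3]1=[CH:9][CH2:1][N:8]=[N:7][C@@H:2]1C>>CC(=O)O/[C:3]([CH:9]=[CH2:1])=[CH:2]\C.[N:8]#[N:7]`.

B: What is there to read off the left side?

A: The reactant is a six-membered ring. It holds a carbon-carbon double bond between C3 and C9 and a nitrogen-nitrogen double bond between N7 and N8. C3 bears the acetoxy group, C2 bears a methyl group, and C1 is a methylene.

B: And what does the arrow do to that ring?

A: The step drawn here, read from left to right, is a retro-Diels-Alder loss of dinitrogen from a 3,6-dihydropyridazine to a diene.

B: Which bonds are involved?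

A: C1-N8 and C2-N7 break. C1-C9 rises to a double bond, C3-C2 rises to a double bond, and C9-C3 drops to a single bond. The two nitrogens leave as `N#N`, and the diene `C=C/C(=C/C)OC(C)=O` stays behind.

B: What did the forecaster make of the transition state?

A: The forecaster reasoned that the stability of the nitrogen-nitrogen triple bond would make the step strongly downhill. It expected an early transition state from that, with the ring still recognisably intact.

B: And the height of the barrier?

A: The forecaster reasoned that the loss of dinitrogen should need only mild conditions, and it guessed its barrier from that.

B: Did it tell the two breaking bonds apart?

A: It did. The forecaster reasoned that the methyl group would stabilise any electron deficiency developing at C2. It argued that the acetoxy oxygen would reward the loosening of C2-N7 through early conjugation with the forming C3-C2 double bond. C2-N7 should then be the longer bond at the transition state, and C1-N8 should stay closer to its reactant length.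

B: How high does the calculation put the barrier?

A: Barriers are counted from the minimum at the reactant end of the path; unless something else is named they are given in electronic energy, in the gas phase, at ωB97M-V/def2-TZVP//B3LYP-D3(BJ)/def2-SVP. The calculation gives a barrier of 11.7 kcal/mol in electronic energy above the minimum at the reactant end of the path at ωB97M-V/def2-TZVP//B3LYP-D3(BJ)/def2-SVP in the gas phase. The blind forecast of 24.0 kcal/mol for the barrier in electronic energy above the minimum at the reactant end of the path at ωB97M-V/def2-TZVP//B3LYP-D3(BJ)/def2-SVP in the gas phase came out 12.3 kcal/mol too high.

B: And the energy of the whole step?

A: The computed path closes with a reaction energy of -35.4 kcal/mol in electronic energy between the minima at the two ends of the path at ωB97M-V/def2-TZVP//B3LYP-D3(BJ)/def2-SVP in the gas phase.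

B: Now the two breaking bonds, one at a time.

A: The optimised structures have C1-N8 measuring 1.50 Å at the reactant end of the path and C1-N8 measuring 1.78 Å at the transition state. The forecast of 2.05 Å for C1-N8 came out 0.27 Å too long. On the other side of the ring stand C2-N7 measuring 1.52 Å at the reactant end of the path and C2-N7 measuring 1.87 Å at the transition state. The forecast of 2.25 Å for C2-N7 came out 0.38 Å too long.

B: What does the bonding look like at the saddle point?

A: By bond order is meant the Wiberg bond order in the IAO basis, by charge the IAO charge, at B3LYP-D3(BJ)/def2-SVP. The carbon frame shows a C1-C9 bond order of 1.26 at the transition state, a C3-C2 bond order of 1.23 and a C9-C3 bond order of 1.54. The departing nitrogens have an N7-N8 bond order of 2.34. The ring bonds to them stand at a C1-N8 bond order of 0.62 and a C2-N7 bond order of 0.56.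

B: Does the path break up into parts?

A: Along the path the bonds change in one stage. The calculation assigns the step a synchronicity of 0.93 at the transition state.

B: How far have the breaking bonds come by then?

A: C1-N8 has covered 35% of the way to its product bond order at the transition state, and C2-N7 has covered 40% of the way to its product bond order. On average the two breaking bonds stand at 37% of their change in bond order. The blind forecast that the transition state would be early holds: the saddle point is early.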